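Note to self on the hydrogen shift in `[CH2:7]=[CH:5]/[CH:2]=[CH:3]\[CH2:4]COC`, forecast against calculation.

The forecaster thought at once of a hydrogen walking across a conjugated diene. It reasoned that H4 would leave the saturated carbon C4 and land on the terminal methylene carbon C7 through a cyclic array of the five carbons and the migrating hydrogen. The forecaster argued that the cis inner double bond should bring C4 and C7 close enough in space for this. The hydrogen was expected to sit roughly midway between the two end carbons at the top of the path.

On the barrier, the forecaster reasoned that the methoxymethyl group on C4 would have only a weak electronic say in the reactant. It reasoned that the group would end up on a double-bond carbon in the product, so the product diene should be somewhat more stable. The forecaster concluded that this mild push should place the barrier slightly below what it assumed for the unsubstituted parent diene.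

On the geometry, the forecaster judged that a shift so close to thermoneutral should have two partial bonds to hydrogen of almost equal stretch. It expected the breaking bond to C4 to be marginally longer than the forming bond to C7. The forecaster pictured a central transition state.

For my own bookkeeping, the labelled reaction is `COC[CH2:4]/[CH:3]=[CH:2]\[CH:5]=[CH2:7]>>COC/[CH:4]=[CH:3]\[CH:2]=[CH:5]/[CH3:7]`. As drawn, H4-C4 breaks and H4-C7 forms. C4-C3 rises to a double bond and C2-C5 rises to a double bond. C3-C2 drops to a single bond and C5-C7 drops to a single bond. The ether oxygen and its methyl group stay as they are.

Now the calculation, geometry before energy. The hydrogen starts with H4-C4 at 1.10 Å at the reactant end of the path. At the saddle point the optimised structure has H4-C7 at 1.43 Å at the transition state. For this bond, the forecast of 1.40 Å for H4-C7 was 0.03 Å too short, which counts as a hit. The partner bond comes out as H4-C4 at 1.43 Å. The forecast of 1.42 Å for H4-C4 was 0.01 Å too short, which counts as a hit.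

How far have the bonds come? A convention to keep in mind: the bond orders are of Wiberg's kind, in the IAO basis and the charges are IAO charges, at B3LYP-D3(BJ)/def2-SVP. The two bonds to hydrogen appear as H4-C7 with a bond order of 0.47 at the transition state and H4-C4 with a bond order of 0.45. Along the carbon chain I note C4-C3 with a bond order of 1.35, C3-C2 with a bond order of 1.45 and C2-C5 with a bond order of 1.46. The chain ends with C5-C7 with a bond order of 1.39. As a share of the whole change, the two forming and breaking bonds have made 50% of their change in bond order on average. On the position along the path, the blind forecast that the transition state would be central holds: this is a central transition state.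

Last the energies, with the convention up front: barriers are counted from the reactant at its lowest located minimum; unless something else is named they are given in electronic energy, in the gas phase, at ωB97M-V/def2-TZVP//B3LYP-D3(BJ)/def2-SVP. The two sides of the reaction are linked by a reaction energy in electronic energy between the separate, relaxed molecules of the two sides at ωB97M-V/def2-TZVP//B3LYP-D3(BJ)/def2-SVP in the gas phase that comes to -1.2 kcal/mol. The height of the saddle point is a 39.3 kcal/mol barrier in electronic energy above the reactant at its lowest located minimum at ωB97M-V/def2-TZVP//B3LYP-D3(BJ)/def2-SVP in the gas phase. Against that figure, the blind forecast of 34.5 kcal/mol for the barrier in electronic energy above the reactant at its lowest located minimum at ωB97M-V/def2-TZVP//B3LYP-D3(BJ)/def2-SVP in the gas phase was 4.8 kcal/mol too low.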